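You asked what happens in this step, and the drawing is the place to begin. `[Pd+:4](<-[P:3](c1ccccc1)(c1ccccc1)c1ccccc1)(<-[OH:2][B-:5]1(OCCO1)[c:6]1ccc(F)cc1)[c:1]1cccc(F)c1N(C1NCCN=1)CC1CC1>>[Pd:4]([c:6]1ccc(cc1)F)(<-[OH:2][B:5]1OCCO1)([c:1]1c(c(ccc1)F)N(C1NCCN=1)CC1CC1)<-[P:3](c1ccccc1)(c1ccccc1)c1ccccc1` Start at the far end, at the fluorine on the aryl ring of C6, straight across that six-membered ring from C6. Walk inward: C6 carries B5, a negatively charged boron with four bonds. B5 sits in a five-membered ring with two oxygens and also holds O2, a hydroxy oxygen. O2 gives both electrons to Pd4, the positively charged metal at the centre. Pd4 also holds C1, an aryl carbon. The ring carbon beside C1 carries a nitrogen, which bears a cyclopropylmethyl group and a five-membered ring with two nitrogens, and a fluorine sits on the next ring carbon. The phosphine is triphenylphosphine, bound through P3. The step is an aryl transfer from boron to palladium (a transmetalation). Which group moves? C6 leaves B5 for Pd4. The origin of the energies and structures is OrbMol v2, a neural network potential. Does C6 touch the metal before the step begins? The drawing leaves it out, but C6 bridges B5 and Pd4 from the start. Only this step of the coupling was computed, starting from the bound boronate. How far has the transfer gone at the transition state? At the top of the barrier Pd4-C6 comes to 2.15 Å; it is 2.54 Å in the starting form and 2.04 Å in the final form. C6-B5 passes from 1.63 Å in the starting form to 1.96 Å at the top of the barrier. Pd4-C1 runs from 1.99 Å in the starting form to 1.98 Å at the top of the barrier and to 1.97 Å in the final form. What happens at the boron end as C6 departs? B5-O2 measures 1.46 Å at the top of the barrier, against 1.55 Å in the starting form and 1.38 Å in the final form. The total of the angles between the oxygens at B5 reads 340° at the top of the barrier, against 324° in the starting form and 360° in the final form. Where do the groups stand around the metal? At the top of the barrier C6 stands opposite P3, and O2 opposite C1. In the starting form the angle C1-Pd4-O2 is 178°, at the top of the barrier 169°, in the final form 176°. The angle C6-Pd4-O2 is 65° in the starting form, 78° at the top of the barrier and 90° in the final form. The potential imitates ωB97M-V in def2-TZVPD. Now turn from the shapes to the energy profile of the step. Gas-phase electronic energy is meant, measured from the first minimum. The path crosses a saddle point 8.3 kcal/mol above the start. The barrier belongs to a single starting conformer. The second minimum sits 5.8 kcal/mol below the first. That leaves 14.1 kcal/mol for the reverse step.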